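In the step `CC(C)C[C@@:1]1(C)[CH:7]=[CH:2][C:4]1=O>>CC(C)C/[C:1](C)=[CH:7]/[CH:2]=[C:4]=O`, one bond has to break, C4-C1, and none has to form. The remaining changes lie in bonds that stay in place. C2-C7 drops to a single bond. C4-C2 rises to a double bond, and C7-C1 rises to a double bond. The reactant holds a four-membered ring made of C1, C7, C2 and C4. C4 carries the carbonyl oxygen. C1 carries a methyl group and an isobutyl group, and it is drawn as a stereocentre. In the product the same four carbons form an open chain: C1 is doubly bonded to C7, C7 is singly bonded to C2, and C2 is doubly bonded to C4, which keeps its oxygen. The step drawn here, read from left to right, is an electrocyclic ring opening of a cyclobutenone to a vinylketene.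

How high is the saddle point between these two structures, and how far does that number differ from one level to another? Where does the product stand against the reactant at each level? The saddle point and the minima on both sides were optimised at B3LYP-D3(BJ)/def2-SVP, and each other level below is a single point on those geometries. Barriers are counted from the reactant at its lowest located minimum; unless something else is named they are given in electronic energy, in the gas phase, at B3LYP-D3(BJ)/def2-SVP. For the step itself, the calculation gives a barrier of 27.6 kcal/mol above the reactant at its lowest located minimum, in electronic energy at B3LYP-D3(BJ)/def2-SVP in the gas phase. Product and reactant are then separated by a reaction energy between the reactant and the product, each at its lowest located minimum, in electronic energy at B3LYP-D3(BJ)/def2-SVP in the gas phase that comes to -7.3 kcal/mol.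

Two single-point levels remain, and both share the basis set of the geometry's own level. The step now has a barrier of 28.0 kcal/mol above the reactant at its lowest located minimum, in electronic energy at B3LYP/def2-SVP//B3LYP-D3(BJ)/def2-SVP in the gas phase. Set against B3LYP-D3(BJ)/def2-SVP, B3LYP/def2-SVP//B3LYP-D3(BJ)/def2-SVP moves the barrier, counted from the reactant at its lowest located minimum, by 0.4 kcal/mol, which counts as about the same, both in electronic energy in the gas phase. Its energy balance appears as a reaction energy between the reactant and the product, each at its lowest located minimum, in electronic energy at B3LYP/def2-SVP//B3LYP-D3(BJ)/def2-SVP in the gas phase that comes to -8.7 kcal/mol.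

The remaining level assigns the step a barrier of 32.8 kcal/mol above the reactant at its lowest located minimum, in electronic energy at ωB97X-D/def2-SVP//B3LYP-D3(BJ)/def2-SVP in the gas phase. Set against B3LYP-D3(BJ)/def2-SVP, ωB97X-D/def2-SVP//B3LYP-D3(BJ)/def2-SVP raises the barrier, counted from the reactant at its lowest located minimum, by 5.2 kcal/mol, both in electronic energy in the gas phase. The balance between the two minima stands as a reaction energy between the reactant and the product, each at its lowest located minimum, in electronic energy at ωB97X-D/def2-SVP//B3LYP-D3(BJ)/def2-SVP in the gas phase that comes to -2.2 kcal/mol.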